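`C[NH:9][C@H:8](C)/[N:2]=[CH:7]/N`

You have a methylamino group and a methyl group on C8, an amino group on C7, and N2 between those two carbons: `C[NH:9][C@H:8](C)/[N:2]=[CH:7]/N>>C[NH:9][C@H:7](N)/[N:2]=[CH:8]\C`. A class here gathers steps in which the same bonds change; in this step a carbon-nitrogen bond forms, a carbon-nitrogen bond breaks, a carbon-nitrogen single bond becomes a double bond and a carbon-nitrogen double bond becomes a single bond; its fellow members are steps that start from one molecule, from a public data set, recomputed here. Of a structure only the changing bonds, and which of them have an atom in common, decide on membership; 10 non-hydrogen atoms is the largest member's size. What is the reactant, `C[NH:9][C@H:8](C)/[N:2]=[CH:7]/N`, as drawn? It is an amidine: C7 carries its amino group and a hydrogen, and a double bond joins it to N2. And the other side of N2? A single bond joins N2 to C8, and C8 is a stereocentre, with a hydrogen as its fourth substituent. What about N9? It is a secondary amine nitrogen, bearing a hydrogen and a methyl group beside its bond to C8. Which bonds change between these atoms? N9-C7 forms, and C8-N9 breaks. You can read the other two from the drawn double bond: C7-N2 drops to a single bond, and C8-N2 rises to a double bond. What shape do the reacting atoms take at the saddle point? N9, C8, N2 and C7 form a ring of four atoms. And what is new in the product, `C/[CH:8]=[N:2]\[C@@H:7](N)[NH:9]C`? C7 is now the stereocentre, bearing three nitrogens and a hydrogen, and C8 bears its methyl group and a hydrogen beside the new double bond to N2. One level throughout, B3LYP-D3(BJ)/def2-SVP, gas phase, geometries and harmonic frequencies included; in this class one molecule passes through the saddle point; each barrier is taken from the minimum at the reactant end of the path. The energy that vibrations keep at absolute zero, the zero-point energy, differs between starting point and saddle point: that difference is added to the electronic barrier. This step has an electronic barrier of 61.2 kcal/mol; with zero-point energy it stands at 59.0 kcal/mol: a correction of -2.2 kcal/mol. The class is counted over 99 steps: their median correction is -1.6 kcal/mol, and four in five of them fall between -2.5 kcal/mol and -0.8 kcal/mol; the step told here lies inside that range. On a further step of the class take 1.6 kcal/mol off the electronic barrier and keep a margin of 0.9 kcal/mol: that held in at least four of five counted steps. On this step the rule predicts 59.6 kcal/mol, the calculation finds 59.0 kcal/mol, 0.6 kcal/mol away, inside the margin.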